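Let us draw the tert-butyl case and read what sits where: `C[C:5](C)=[N+:6]=[N-:4].CC(C)(C)C[C:3]#[CH:2]>>CC(C)(C)C[C:3]1=[CH:2][C:5](C)(C)[N:6]=[N:4]1`. C5 carries two methyl groups and is bonded to N6, and N4 is the terminal nitrogen. On the alkyne, C2 carries only its hydrogen, and C3 carries a methylene with the varied group on it. That methylene is common to all five members, and we change only what hangs on it. Two bonds form, C5-C2 and N4-C3, and the reacting atoms make a ring of five atoms at the transition state: C5, N6, N4, C3 and C2. C5-N6 drops to a single bond in the product, and C2-C3 is drawn there as a double bond.

Now the partners. In `C#CCN(C)C(C)=O` the nitrogen of the acetyl(methyl)amino group stands directly on the methylene, and in `C#CCOC(C)C` the oxygen of the isopropoxy group does the same. In `C#CCCOC(C)=O` and `C#CCCC(=O)OC` a second methylene comes between: the acetoxymethyl member has its ester oxygen on it, the (methoxycarbonyl)methyl member its carbonyl carbon. In `C#CCC(C)(C)C` the methylene holds the quaternary carbon of the tert-butyl group, and that chain has no heteroatom at all. So we have three sets on the board: a heteroatom directly on the methylene, an ester group behind a second methylene, and a plain alkyl chain.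

What should the barriers do? The forecaster reasoned that the diazo compound would be the nucleophilic partner. From the structures one would expect the barrier to shrink with every gain in pull on the alkyne. The forecaster reasoned that the acylated nitrogen would pull hardest. It thought that the ether oxygen would pull somewhat less. The forecaster argued that the second methylene would weaken the pull of both ester groups, and that the acyloxy oxygen would still pull slightly harder than the ester carbonyl carbon. The tert-butyl chain should pull least of all and should get in the way at the N4-C3 contact.

Before the first energy we fix our ground: here the level is ωB97M-V/def2-TZVP//B3LYP-D3(BJ)/def2-SVP in the gas phase, energies are told in electronic energy and a barrier is measured from the separated molecules, save where something else is named. The blind forecast that the barriers would rise in the order the acetyl(methyl)amino member, the isopropoxy member, the acetoxymethyl member, the (methoxycarbonyl)methyl member and the tert-butyl member holds as far as the calculation tells them apart: in rising order of the barrier in electronic energy above the separated molecules at ωB97M-V/def2-TZVP//B3LYP-D3(BJ)/def2-SVP in the gas phase: the acetyl(methyl)amino member, 9.7 kcal/mol, and the isopropoxy member, 10.2 kcal/mol, and the acetoxymethyl member, 10.5 kcal/mol, about the same; the (methoxycarbonyl)methyl member, 11.9 kcal/mol, and the tert-butyl member, 12.6 kcal/mol, about the same. The five members span a range of 2.9 kcal/mol between the lowest and the highest value of the barrier in electronic energy above the separated molecules at ωB97M-V/def2-TZVP//B3LYP-D3(BJ)/def2-SVP in the gas phase in the series.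

Next comes the energy of the whole ring closure. In rising order of the reaction energy in electronic energy between the separate, relaxed molecules of the two sides at ωB97M-V/def2-TZVP//B3LYP-D3(BJ)/def2-SVP in the gas phase: the acetyl(methyl)amino member, -62.8 kcal/mol; the isopropoxy member, -61.5 kcal/mol, and the (methoxycarbonyl)methyl member, -61.4 kcal/mol, and the acetoxymethyl member, -61.3 kcal/mol, about the same; the tert-butyl member, -59.6 kcal/mol. Does the reaction energy go along with the barrier here? Among the five members, in every pair that differs in both, the lower barrier in electronic energy above the separated molecules at ωB97M-V/def2-TZVP//B3LYP-D3(BJ)/def2-SVP in the gas phase goes with the lower reaction energy between the separate, relaxed molecules of the two sides; in two further pairs the barrier differs though the reaction energy does not. Now we walk to the saddle points themselves.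

For this stretch, the bond orders are of Wiberg's kind, in the IAO basis and the charges are IAO charges, at B3LYP-D3(BJ)/def2-SVP. Along the path, the transition state is early in all five members. We write two saddle points side by side: the calculation has C5-C2 at 2.24 Å and N4-C3 at 2.39 Å at the transition state of the acetyl(methyl)amino member, and C5-C2 at 2.23 Å and N4-C3 at 2.39 Å at the transition state of the tert-butyl member. The other three members have C5-C2 at 2.23 Å and N4-C3 at 2.38 Å at the transition state of the acetoxymethyl member, C5-C2 at 2.23 Å and N4-C3 at 2.40 Å at the transition state of the isopropoxy member and C5-C2 at 2.22 Å and N4-C3 at 2.40 Å at the transition state of the (methoxycarbonyl)methyl member. Charges come next for our first pair, with -0.26 e on C2 at the transition state of the acetyl(methyl)amino member and -0.27 e on C2 at the transition state of the tert-butyl member. The neighbouring alkyne carbon shows -0.08 e on C3 at the transition state of the acetyl(methyl)amino member and -0.06 e on C3 at the transition state of the tert-butyl member.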